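The one bond to be made in `O=[C:4]=[C:2](c1ccco1)/[CH:7]=[CH:6]\[CH:5]=[CH2:8]>>O=[C:4]1[CH2:8][CH:5]=[CH:6][CH:7]=[C:2]1c1ccco1` is C4-C8, and five further bonds change their order in the same step. The step drawn here, read from left to right, is a six-electron ring closure of a dienylketene to a cyclohexa-2,4-dienone.

The reactant `[CH2:8]=[CH:5]/[CH:6]=[CH:7]\[C:2](=[C:4]=O)c1ccco1` is a ketene: C4 is the central carbon of the cumulated unit, double-bonded to the oxygen on one side and to C2 on the other, and it bears no hydrogen. C2 bears no hydrogen either. It carries the furan ring, joined through the ring carbon next to the furan oxygen, and the open carbon chain that begins at C7. That chain runs C7, C6, C5, C8, with the double bonds C7-C6 and C5-C8 joined by the single bond C6-C5. C7, C6 and C5 each bear one hydrogen, and C8 is a methylene end. The C7-C6 double bond is drawn cis, with C2 and C5 on the same side of it.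

The new bond C4-C8 joins the central carbon of the ketene to the methylene end. C4-C2, C7-C6 and C5-C8 each drop to a single bond, and C2-C7 and C6-C5 each rise to a double bond. No bond breaks outright. What is new in the product `O=[C:4]1[CH2:8][CH:5]=[CH:6][CH:7]=[C:2]1c1ccco1` is a six-membered ring of carbon atoms: C4 now bears the oxygen as a ketone, C8 is a saturated ring methylene, and C2, still carrying the furan ring, is a ring alkene carbon next to the ketone.

Both barriers are electronic energies in the gas phase, counted from the reactant at its lowest located minimum, on geometries from B3LYP-D3(BJ)/def2-SVP. From B3LYP-D3(BJ)/def2-SVP to B3LYP-D3(BJ)/def2-TZVP this step's barrier goes from 9.7 kcal/mol to 10.9 kcal/mol: by +1.2 kcal/mol. In its class, 63 steps computed alike, the same change comes to +1.3 kcal/mol in the median and to between +0.9 kcal/mol and +1.7 kcal/mol in eight of ten: this step lies inside that span. Add the class's median to a barrier at B3LYP-D3(BJ)/def2-SVP: in eight of ten or more of these steps the sum lay within 0.4 kcal/mol of the barrier at B3LYP-D3(BJ)/def2-TZVP; on a next step of the class allow for as much. This step's own sum, 11.0 kcal/mol, misses its barrier at B3LYP-D3(BJ)/def2-TZVP by 0.1 kcal/mol: within the allowance.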